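`C/[CH:3]=[CH:1]\C.C=[N:8][NH2:5]>>C=[N:8][CH:1](C)[CH:3](C)[NH2:5]` shows the whole step. Which nitrogen atom of the hydrazone, that of the amino group or that of the imine group, is most positive at the transition state of the three places? The alkene `C/[CH:3]=[CH:1]\C` bears one methyl group at each end of its double bond, the hydrazone `C=[N:8][NH2:5]` joins a methylene imine group to an amino group through a nitrogen-nitrogen single bond, and `C=[N:8][CH:1](C)[CH:3](C)[NH2:5]` holds both nitrogen groups on neighbouring carbon atoms. C1-N8 forms, C3-N5 forms, and N5-N8 breaks. In the calculation the reactant end of the path is one complex in which the two partners lie side by side.

The IAO charges on the labelled atoms, at B3LYP-D3(BJ)/def2-SVP, in e, each at the reactant end of the path, at the transition state and at the product end: C1 -0.14, -0.19, 0.02; C3 -0.13, 0.00, 0.03; N5 -0.38, -0.15, -0.55; N8 -0.14, -0.19, -0.25. N5 is the nitrogen atom of the amino group, bonded in the hydrazone to two hydrogen atoms and to the imine nitrogen; N5 is more positive at the transition state than at either end of the path: by 0.23 e than at the reactant end, by 0.40 e than at the product end. Taken together, the labelled atoms bear less charge, whatever its sign, at the transition state than at either end of the path.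

Bond by bond, the Wiberg order (IAO basis, at B3LYP-D3(BJ)/def2-SVP) at the reactant end of the path, the transition state, the product end: C1-N8 0.00, 0.53, 1.01; C3-N5 0.00, 0.81, 1.02; N5-N8 1.16, 0.93, 0.01; C1-C3 1.92, 1.05, 0.95. C3-N5 joins the amino nitrogen to one alkene carbon, and N5-N8 is the nitrogen-nitrogen bond of the hydrazone; among the bonds that form or break the one furthest along at the transition state is C3-N5, which forms, at 79% of its change in bond order; the one least far along is N5-N8, which breaks, at 20%. The synchronicity at the transition state is 0.70: it is counted only over the bonds that form or break (C1-N8, C3-N5 and N5-N8), not over those that only change their order, and 1 would mean that all of them have gone through the same share of their change in bond order. The reacting atoms C1, C3, N5 and N8 form a ring of four atoms at the transition state, and in that ring N5 stands between C3 and N8. The Wiberg orders of an atom's own changing bonds, summed at the reactant end of the path, then at the transition state, then at the product end: N5 (C3-N5 and N5-N8): 1.16, 1.74, 1.03, with its highest value at the transition state. Of every 100 labelled nitrogen and oxygen atoms, in the steps computed for this set as this one was, that have two or more changing bonds and are more positive at the transition state than at either end of the path, the sum of these bonds' orders is highest at the transition state, by 0.10 or more against both ends, in 97, neither highest nor lowest by that much in 2, and lowest in 1; N5 is one of the 97 with the highest sum at the transition state. For the addition of the two nitrogen groups across the alkene carbons C1 and C3 the calculation finds a barrier in electronic energy above the separated molecules at ωB97M-V/def2-TZVP//B3LYP-D3(BJ)/def2-SVP in the gas phase that comes to 71.4 kcal/mol.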